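In the reactant `N[CH:7]([CH:5]=O)[C:3](=[O:8])O` the central carbon, C7, carries an amino group and a hydrogen, and it stands between a formyl group, whose carbon is C5, and a carboxylic acid group, whose carbon is C3. The whole reaction as drawn, with labels on the reacting atoms, is `N[CH:7]([CH:5]=O)[C:3](O)=[O:8]>>N/[CH:7]=[C:3](\O)[O:8][CH:5]=O`. In this step, as in every member of its class, a carbon-oxygen bond forms, a carbon-carbon bond breaks, a carbon-carbon single bond becomes a double bond and a carbon-oxygen double bond becomes a single bond; the members are steps that start from one molecule, all from two public data sets and recomputed here. Of a structure only the changing bonds, and which of them have an atom in common, decide on membership; 10 non-hydrogen atoms is the largest member's size. The reactant is an amino acid with a formyl group on its alpha carbon: C3 bears a hydroxyl group and the carbonyl oxygen O8, and C5 bears a hydrogen and a carbonyl oxygen of its own. O8 and C5 are linked through C3 and C7, with no bond between them as drawn. The formyl carbon C5 exchanges a carbon partner for an oxygen partner: C7-C5 breaks and C5-O8 forms. On the other side of the chain, C7-C3 rises to a double bond and C3-O8 drops to a single bond. These four bonds run through the same four atoms, C7, C5, O8 and C3, and at the saddle point those atoms form a ring of four atoms. The product `N/[CH:7]=[C:3](\O)[O:8][CH:5]=O` is a formate ester on a new carbon-carbon double bond: C7 now bears the amino group and a hydrogen, C3 bears the hydroxyl group and O8, and O8 carries the formyl group. The two barriers are taken from the minimum at the reactant end of the path; one level serves throughout, B3LYP-D3(BJ)/def2-SVP, for geometries and harmonic frequencies too; free energies are for an ideal gas at 1 atm, 298.15 K; in this class one molecule passes through the saddle point. To the electronic barrier are added the changes in zero-point energy and thermal enthalpy and the entropy term, which is minus the temperature times the change in entropy. A correction of -0.4 kcal/mol leads from this step's barrier of 46.9 kcal/mol in electronic energy to 46.5 kcal/mol in free energy. In the 244 steps counted for this class the median correction is -1.8 kcal/mol, four in five from -3.2 kcal/mol to -0.4 kcal/mol; this step's correction lies at the upper end of that range. The rule to carry over: electronic barrier less 1.8 kcal/mol gives the barrier in free energy, within 1.4 kcal/mol for at least four in five counted steps. Here: 46.9 kcal/mol less 1.8 kcal/mol leaves 45.1 kcal/mol, against 46.5 kcal/mol computed: 1.4 kcal/mol apart, inside the margin.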